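Begin with the ring of atoms in which the bonds change: at the saddle point of `C/[N+:4]([O-:6])=[CH:9]/c1cccc(C#N)c1.FC(F)C[C:3]#[CH:2]>>C[N:4]1[O:6][CH:2]=[C:3](CC(F)F)[C@H:9]1c1cccc(C#N)c1` the reacting atoms form a ring of five atoms, and you can name them as N4, O6, C2, C3 and C9. As drawn, from left to right, this step is a 1,3-dipolar cycloaddition of a nitrone to an alkyne.

What can you read off the drawing? On the left, N4 carries a methyl group and a formal positive charge, O6 carries the formal negative charge, and C9 bears a hydrogen and the benzene ring with its cyano group. In the alkyne, C2 is the end carbon with its hydrogen, and C3 carries the difluoroethyl group. Which bonds must change? Two bonds form: C9-C3 and O6-C2. C9-N4 drops to a single bond, and C3-C2 drops to a double bond. N4-O6 is drawn single on both sides, and in the product the formal charges on N4 and O6 are gone.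

The saddle point and the minima on both sides were optimised at B3LYP-D3(BJ)/def2-SVP, and every other level here is a single point on those structures. Two questions stand open. How high is the barrier at each level? And how far does each number lie from the one at the level of the optimisation?

Unless something else is named, barriers are counted from the separated molecules and given in electronic energy, in the gas phase, at B3LYP-D3(BJ)/def2-SVP. For the optimised saddle point, the calculation gives a 9.1 kcal/mol barrier in electronic energy above the separated molecules at B3LYP-D3(BJ)/def2-SVP in the gas phase. The first single point brings a 19.0 kcal/mol barrier in electronic energy above the separated molecules at B3LYP/def2-SVP//B3LYP-D3(BJ)/def2-SVP in the gas phase. Next comes a 14.3 kcal/mol barrier in electronic energy above the separated molecules at M06-2X/6-311+G(d,p)//B3LYP-D3(BJ)/def2-SVP in the gas phase. The other basis set on that method brings a 16.7 kcal/mol barrier in electronic energy above the separated molecules at M06-2X/def2-TZVP//B3LYP-D3(BJ)/def2-SVP in the gas phase. The last method of the round brings a 15.5 kcal/mol barrier in electronic energy above the separated molecules at ωB97X-D/6-311+G(d,p)//B3LYP-D3(BJ)/def2-SVP in the gas phase. Its other basis set brings an 11.5 kcal/mol barrier in electronic energy above the separated molecules at ωB97X-D/def2-SVP//B3LYP-D3(BJ)/def2-SVP in the gas phase.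

What about the two ends of the path? The optimised minima carry a reaction energy that comes to -47.1 kcal/mol in electronic energy between the separate, relaxed molecules of the two sides at B3LYP-D3(BJ)/def2-SVP in the gas phase. The first single point brings a reaction energy that comes to -38.6 kcal/mol in electronic energy between the separate, relaxed molecules of the two sides at B3LYP/def2-SVP//B3LYP-D3(BJ)/def2-SVP in the gas phase. Next comes a reaction energy that comes to -46.1 kcal/mol in electronic energy between the separate, relaxed molecules of the two sides at M06-2X/6-311+G(d,p)//B3LYP-D3(BJ)/def2-SVP in the gas phase. The other basis set on that method brings a reaction energy that comes to -43.9 kcal/mol in electronic energy between the separate, relaxed molecules of the two sides at M06-2X/def2-TZVP//B3LYP-D3(BJ)/def2-SVP in the gas phase. The last method brings a reaction energy that comes to -46.5 kcal/mol in electronic energy between the separate, relaxed molecules of the two sides at ωB97X-D/6-311+G(d,p)//B3LYP-D3(BJ)/def2-SVP in the gas phase. Its other basis set brings a reaction energy that comes to -53.5 kcal/mol in electronic energy between the separate, relaxed molecules of the two sides at ωB97X-D/def2-SVP//B3LYP-D3(BJ)/def2-SVP in the gas phase.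

Now back to the barrier, and to your second question. Take the dispersion term on its own: at B3LYP-D3(BJ)/def2-SVP, in electronic energy, the D3(BJ) dispersion term lowers the barrier, counted from the separated molecules, by 9.9 kcal/mol. For the next method of the round, in electronic energy in the gas phase, the change from B3LYP-D3(BJ)/def2-SVP to M06-2X/6-311+G(d,p)//B3LYP-D3(BJ)/def2-SVP raises the barrier, counted from the separated molecules, by 5.2 kcal/mol. With its other basis set, in electronic energy in the gas phase, the change from B3LYP-D3(BJ)/def2-SVP to M06-2X/def2-TZVP//B3LYP-D3(BJ)/def2-SVP raises the barrier, counted from the separated molecules, by 7.6 kcal/mol. For the last method, in electronic energy in the gas phase, the change from B3LYP-D3(BJ)/def2-SVP to ωB97X-D/6-311+G(d,p)//B3LYP-D3(BJ)/def2-SVP raises the barrier, counted from the separated molecules, by 6.4 kcal/mol. With its other basis set, in electronic energy in the gas phase, the change from B3LYP-D3(BJ)/def2-SVP to ωB97X-D/def2-SVP//B3LYP-D3(BJ)/def2-SVP raises the barrier, counted from the separated molecules, by 2.4 kcal/mol.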